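`O=C(C(F)(F)F)[C@@H:7]1[CH2:4][C:9](=O)[O:2]1`

A ketone carbonyl bearing a trifluoromethyl group sits on C7, which also holds one hydrogen and the ring oxygen O2, and next to C7 stands the methylene carbon C4, joined to the lactone carbonyl carbon C9: `O=C(C(F)(F)F)[C@@H:7]1[CH2:4][C:9](=O)[O:2]1>>O=[C:9]=[O:2].O=C(C(F)(F)F)[CH:7]=[CH2:4]`. The step drawn here, read from left to right, is a loss of carbon dioxide from a beta-lactone ([2+2] cycloreversion to an alkene). The reactant is a lactone whose ring has four atoms, three carbons and one oxygen. O2 is bonded to C9, which also carries the exocyclic carbonyl oxygen. C7 is the one stereocentre of the reactant, drawn with a defined configuration. One product is carbon dioxide, in which C9 bears O2 and the carbonyl oxygen, each by a double bond. The other product is a vinyl ketone with a trifluoromethyl group: C4 is its methylene end, and C7, with one hydrogen, links the alkene to the ketone carbonyl. Two bonds break, C4-C9 and C7-O2. C4-C7 rises to a double bond, and O2-C9 rises to a double bond. Both of these pairs of atoms are already joined by single bonds in the reactant, and no pair of atoms is newly bonded on the product side. Each reaction energy is taken between the separate, relaxed molecules of the two sides; electronic energies in the gas phase are used throughout; one set of geometries, optimised at B3LYP-D3(BJ)/def2-SVP, serves both levels. This step's reaction energy reads -16.4 kcal/mol at M06-2X/def2-TZVP and -15.1 kcal/mol at ωB97M-V/def2-TZVP: the reaction energy shifts by +1.3 kcal/mol. For this class (172 counted steps), the shift has a median of +1.9 kcal/mol, eight of ten from +1.2 kcal/mol to +2.3 kcal/mol; this step, one of those counted, lies inside that span. For a further step in this class, the class's rule gives that step's reaction energy at ωB97M-V/def2-TZVP as the one at M06-2X/def2-TZVP plus 1.9 kcal/mol, allowing 0.7 kcal/mol, that span's farthest reach from its median; the margin tells how well the one level can stand in for the other in this class, not how accurate either is. On this step: -16.4 kcal/mol plus 1.9 kcal/mol gives -14.5 kcal/mol, against -15.1 kcal/mol at ωB97M-V/def2-TZVP; the two values lie 0.6 kcal/mol apart, inside the margin.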